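Notes to self on this aryl shift. The forecaster had the structures `C/[N:5]=[C:4](/[O:6][c:2]1ccccc1)c1cc(F)cc(F)c1` and `C[N:5]([C:4](=[O:6])c1cc(F)cc(F)c1)[c:2]1ccccc1`, the list of bonds that change, the level and the medium, and no number of the calculation. Reading the drawings first: C2 is the phenyl carbon bound to O6, and O6 sits on C4. C4 carries the difluorophenyl ring and is double-bonded to N5, which bears the methyl group. On the product side the phenyl ring sits on N5. So C2-N5 forms and C2-O6 breaks, O6-C4 rises to a double bond, and C4-N5 drops to a single bond.

Now the reasoning from those drawings. The forecaster pictured N5 as a neutral and weak nucleophile attacking C2 while O6 would leave. It reasoned that the short link between N5 and O6 would force a tight transition state, with C2 taking on tetrahedral character. It argued that the phenyl ring had no activating groups to help C2, and that the barrier would pay for this. The two fluorines were thought to have roughly offsetting effects. The forecaster concluded that these costs would make up the barrier it named.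

On geometry, the forecaster expected a fairly synchronous substitution at C2. It reasoned that C2-N5 and C2-O6 would both be long and comparable, with C2-O6 a bit the shorter of the two. With both bonds partly changed, the transition state should sit centrally between reactant and product.

Over to the calculation. For everything below, energies are given in free energy (harmonic, 1 M) at ωB97M-V/def2-TZVP//B3LYP-D3(BJ)/def2-SVP in the gas phase, unless something else is named, and a barrier is counted from the reactant at its lowest located minimum. The step as a whole comes with a reaction energy of -20.3 kcal/mol in free energy (harmonic, 1 M) between the separate, relaxed molecules of the two sides at ωB97M-V/def2-TZVP//B3LYP-D3(BJ)/def2-SVP in the gas phase. For the climb, the calculation gives a 40.2 kcal/mol barrier in free energy (harmonic, 1 M) above the reactant at its lowest located minimum at ωB97M-V/def2-TZVP//B3LYP-D3(BJ)/def2-SVP in the gas phase. The blind forecast of 38.0 kcal/mol for the barrier in free energy (harmonic, 1 M) above the reactant at its lowest located minimum at ωB97M-V/def2-TZVP//B3LYP-D3(BJ)/def2-SVP in the gas phase came out 2.2 kcal/mol too low.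

Next, the shape of the path and the atoms around C2. The path runs in one stage. The optimised structure of the transition state has a C2-N5 distance of 1.83 Å at the transition state, and the far end of the path has a C2-N5 distance of 1.43 Å at the product end of the path. The blind forecast of 2.05 Å for C2-N5 at the transition state came out 0.22 Å too long. For the bond that breaks, the reactant end of the path has a C2-O6 distance of 1.39 Å at the reactant end of the path, and the transition state has a C2-O6 distance of 1.71 Å at the transition state. The forecast of 1.95 Å for C2-O6 came out 0.24 Å too long.

Last question: how far along is the saddle point? By bond order is meant the Wiberg bond order in the IAO basis, by charge the IAO charge, at B3LYP-D3(BJ)/def2-SVP. Around C2 the transition state carries C2-N5 with a bond order of 0.50 at the transition state and C2-O6 with a bond order of 0.57. In the link through C4 it carries O6-C4 with a bond order of 1.26 and C4-N5 with a bond order of 1.54. The nitrogen goes from -0.32 e on N5 at the reactant end of the path to -0.22 e on N5 at the transition state. The oxygen goes from -0.32 e on O6 at the reactant end of the path to -0.40 e on O6 at the transition state. In terms of progress, C2-N5 has made 50% of its change in bond order, and C2-O6 has made 42% of its change in bond order. The two forming and breaking bonds have made 46% of their change in bond order on average, and the calculation has a synchronicity of 0.91 at the transition state. The blind forecast that the transition state would be central holds: the saddle point is central.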